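`C=[C:1]([O:8]O)[CH:9](C)[OH:2]`

On the board, C1 carries a methylene end and a hydroperoxy group bound through O8, and its neighbour C9 carries a methyl group, a hydrogen and a hydroxyl group bound through O2: `C=[C:1]([O:8]O)[CH:9](C)[OH:2]>>C=[C:1]([OH:2])[CH:9](C)[O:8]O`. We see the hydroxyl and hydroperoxy groups swap carbons, with nothing else moving. So C9-O8 forms and C1-O2 forms, while C9-O2 breaks and C1-O8 breaks. That makes two bonds formed and two broken, and the reacting atoms form a ring of four atoms at the transition state.

One note on our vocabulary: by bond order is meant the Wiberg bond order in the IAO basis, by charge the IAO charge, at B3LYP-D3(BJ)/def2-SVP.

From the structures alone, the forecaster judged this exchange to be very costly. It reasoned that the four-centre array would push two oxygens close together. It thought both carbons would be forced into partial bonding with five partners, a mistake in the case of the alkene carbon C1, which would have only four. It assumed the methylene on C1 and the methyl on C9 would give some help, but it reasoned that neither would bring the cost near an ordinary pericyclic barrier. The forecaster expected C9-O2 to be only moderately stretched at the transition state, and it expected C9-O8 to be still a little longer. It also concluded that C9-O2 would have moved a bit further from its starting value than C9-O8 toward its final one.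

Now to the calculation. The two bonds that must break start out with a C9-O2 distance of 1.41 Å at the reactant end of the path and a C1-O8 distance of 1.38 Å. The saddle point shows lengths of 2.02 Å for C9-O8 and 1.90 Å for C1-O2 and 1.87 Å for C9-O2 and 2.06 Å for C1-O8 at the transition state, and it carries a single imaginary frequency of 884i cm-1. Take the forming bond at C9. The blind forecast of 2.12 Å for C9-O8 at the transition state was 0.10 Å too long, which counts as a hit. Turning to the bond from C9 to O2, the forecast of 2.05 Å for C9-O2 was 0.18 Å too long.

How far has each bond come? Around the oxygen O8 and the carbon C1 we can say that C1-O8 stands at 74% of its change in bond order, and C1-O2 stands at 35% of its change in bond order. The four forming and breaking bonds have made 49% of their change in bond order on average, and this is a central transition state. Along the path the bonds change in one stage. What about the sequence? Along the path C1-O8 changes before C9-O8, and along the path C1-O8 changes before C1-O2. That leaves the two bonds at C9. The blind forecast that C9-O2 would be further along than C9-O8 at the transition state stays open: the calculation does not settle it.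

How high is the climb to this point? Unless something else is named, an energy here is an electronic energy at ωB97M-V/def2-TZVP on geometries from B3LYP-D3(BJ)/def2-SVP in the gas phase, and a barrier is counted from the minimum at the reactant end of the path. The calculation gives a barrier in electronic energy above the minimum at the reactant end of the path at ωB97M-V/def2-TZVP//B3LYP-D3(BJ)/def2-SVP in the gas phase that comes to 98.7 kcal/mol. The blind forecast of 55.0 kcal/mol for the barrier in electronic energy above the minimum at the reactant end of the path at ωB97M-V/def2-TZVP//B3LYP-D3(BJ)/def2-SVP in the gas phase was 43.7 kcal/mol too low. Where does the step end? It closes with a reaction energy in electronic energy between the minima at the two ends of the path at ωB97M-V/def2-TZVP//B3LYP-D3(BJ)/def2-SVP in the gas phase that comes to -6.0 kcal/mol.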